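`Fc1ccc([C:7]#[N+:2][S-:8])cc1.CC(C)(C)[C:9]#[CH:6]`

Study notes on this step, reading the drawing. Next to the reacting atoms: C7 carries a phenyl ring with fluorine para to it, C9 carries a tert-butyl group, and C6 carries one hydrogen. The whole step as drawn: `Fc1ccc([C:7]#[N+:2][S-:8])cc1.CC(C)(C)[C:9]#[CH:6]>>CC(C)(C)[c:9]1[s:8][n:2][c:7](-c2ccc(F)cc2)[cH:6]1`.

The step drawn here, read from left to right, is a 1,3-dipolar cycloaddition of a nitrile sulfide to an alkyne.

On the left stands `Fc1ccc([C:7]#[N+:2][S-:8])cc1`, the nitrile sulfide. Its reacting chain runs C7, N2, S8: C7 and N2 share a triple bond, N2 has a formal plus charge, and S8 has a formal minus charge, with N2 as its one neighbour through a single bond. Beside it stands `[CH:6]#[C:9]C(C)(C)C`, a terminal alkyne, with its triple bond between C6 and C9. On the right stands `CC(C)(C)c1cc(-c2ccc(F)cc2)ns1`, one neutral molecule. Its core is a five-membered ring, an isothiazole, with sulfur and nitrogen adjacent.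

Two bonds form. C7-C6 joins the carbon end of the nitrile sulfide to the alkyne carbon with the hydrogen, and S8-C9 joins the sulfur end to the alkyne carbon with the tert-butyl group. No bond breaks as drawn. C7-N2 and C6-C9 are triple bonds on the left and ring bonds on the right. The formal charges on N2 and S8 are gone on the product side. In the ring, C6 is the one carbon with a hydrogen, flanked by C7 and C9.

One set of geometries, optimised at B3LYP-D3(BJ)/def2-SVP, serves both levels; a reaction energy is the difference between the separate, relaxed molecules of the two sides; the comparison is of electronic energies in the gas phase. The reaction energy of this step is -71.8 kcal/mol at B3LYP/def2-SVP, -81.3 kcal/mol at B3LYP-D3(BJ)/def2-SVP, a shift of -9.5 kcal/mol. Over 396 counted steps of this class, the median shift is -8.8 kcal/mol, with eight of ten between -10.6 kcal/mol and -7.0 kcal/mol; among those counted, this step lies inside that span. For a further step of this class, take 8.8 kcal/mol off the value at B3LYP/def2-SVP, and the result estimates its reaction energy at B3LYP-D3(BJ)/def2-SVP, with a margin of 1.8 kcal/mol, as far as that span reaches from the median; what the margin covers is the shift's spread among the counted steps, not the error of either level. Applied to this step, the rule turns -71.8 kcal/mol into -80.6 kcal/mol (less 8.8 kcal/mol); at B3LYP-D3(BJ)/def2-SVP the calculation gives -81.3 kcal/mol; the difference, 0.7 kcal/mol, is inside the margin.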